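What has to be known before any barrier here can be trusted? Start with what the drawing settles. In `O=[C:1]=[CH:2]Br`, C1 carries a doubly bonded oxygen and a double bond to C2, and C2 bears the bromine and one hydrogen. In `[O:3]=[CH:5]CC1CCCC1`, C5 is an aldehyde carbon: it holds O3 by a double bond, one hydrogen, and a methylene group that links it to a cyclopentane ring. The product `O=[C:1]1[O:3][C@H:5](CC2CCCC2)[C@H:2]1Br` as drawn holds a four-membered ring with one oxygen in it. Two bonds must form, C2-C5 and C1-O3. C2-C1 drops to a single bond, and C5-O3 drops to a single bond.

The saddle point of this step and the minima on both sides were optimised at B3LYP-D3(BJ)/def2-SVP. Every other level named below is a single point on those geometries. What, then, is open? How high is the barrier at the level of the geometry? What do the other levels give on these structures? And how far does each one stand from the first?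

For the energies, what follows is electronic energy at B3LYP-D3(BJ)/def2-SVP in the gas phase wherever nothing else is named, with each barrier counted from the complex of the two partners. How high is the barrier, then? The calculation finds a barrier in electronic energy above the complex of the two partners at B3LYP-D3(BJ)/def2-SVP in the gas phase that comes to 20.8 kcal/mol. What comes with a different basis set? The step has a barrier in electronic energy above the complex of the two partners at B3LYP-D3(BJ)/6-31G(d)//B3LYP-D3(BJ)/def2-SVP in the gas phase that comes to 19.3 kcal/mol. And with a third basis set? This single point brings a barrier in electronic energy above the complex of the two partners at B3LYP-D3(BJ)/def2-TZVP//B3LYP-D3(BJ)/def2-SVP in the gas phase that comes to 21.0 kcal/mol. What if the functional changes as well? The step then shows a barrier in electronic energy above the complex of the two partners at M06-2X/6-31G(d)//B3LYP-D3(BJ)/def2-SVP in the gas phase that comes to 22.1 kcal/mol. One further functional remains, on two basis sets. It yields a barrier in electronic energy above the complex of the two partners at ωB97X-D/def2-SVP//B3LYP-D3(BJ)/def2-SVP in the gas phase that comes to 23.3 kcal/mol. On the second basis set, the step has a barrier in electronic energy above the complex of the two partners at ωB97X-D/def2-TZVP//B3LYP-D3(BJ)/def2-SVP in the gas phase that comes to 23.4 kcal/mol.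

A sceptic also asks about the far end of the path. What lies between the two minima? The starting figure is a reaction energy of -28.4 kcal/mol in electronic energy between the minima at the two ends of the path at B3LYP-D3(BJ)/def2-SVP in the gas phase. The two other basis sets bring a reaction energy of -29.7 kcal/mol in electronic energy between the minima at the two ends of the path at B3LYP-D3(BJ)/6-31G(d)//B3LYP-D3(BJ)/def2-SVP in the gas phase and a reaction energy of -25.0 kcal/mol in electronic energy between the minima at the two ends of the path at B3LYP-D3(BJ)/def2-TZVP//B3LYP-D3(BJ)/def2-SVP in the gas phase. The next functional yields a reaction energy of -34.3 kcal/mol in electronic energy between the minima at the two ends of the path at M06-2X/6-31G(d)//B3LYP-D3(BJ)/def2-SVP in the gas phase. The remaining pair of single points brings a reaction energy of -34.3 kcal/mol in electronic energy between the minima at the two ends of the path at ωB97X-D/def2-SVP//B3LYP-D3(BJ)/def2-SVP in the gas phase and a reaction energy of -30.9 kcal/mol in electronic energy between the minima at the two ends of the path at ωB97X-D/def2-TZVP//B3LYP-D3(BJ)/def2-SVP in the gas phase.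

How far does each level stand from the geometry's own? Start with the basis sets. Going from B3LYP-D3(BJ)/def2-SVP to B3LYP-D3(BJ)/6-31G(d)//B3LYP-D3(BJ)/def2-SVP, in electronic energy in the gas phase, lowers the barrier, counted from the complex of the two partners, by 1.5 kcal/mol. The next basis set is the one to check. Going from B3LYP-D3(BJ)/def2-SVP to B3LYP-D3(BJ)/def2-TZVP//B3LYP-D3(BJ)/def2-SVP, in electronic energy in the gas phase, moves the barrier, counted from the complex of the two partners, by 0.2 kcal/mol, which counts as about the same. Then come the other functionals. Going from B3LYP-D3(BJ)/def2-SVP to M06-2X/6-31G(d)//B3LYP-D3(BJ)/def2-SVP, in electronic energy in the gas phase, raises the barrier, counted from the complex of the two partners, by 1.3 kcal/mol. The final pair shares one functional. Going from B3LYP-D3(BJ)/def2-SVP to ωB97X-D/def2-SVP//B3LYP-D3(BJ)/def2-SVP, in electronic energy in the gas phase, raises the barrier, counted from the complex of the two partners, by 2.5 kcal/mol, and going from B3LYP-D3(BJ)/def2-SVP to ωB97X-D/def2-TZVP//B3LYP-D3(BJ)/def2-SVP, in electronic energy in the gas phase, raises the barrier, counted from the complex of the two partners, by 2.7 kcal/mol.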